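`C[C:5]#[N+:9][C-:6](C(F)(F)F)[C:2](C)=[O:8]>>C[c:5]1[n:9][c:6](C(F)(F)F)[c:2](C)[o:8]1`

`C[C:5]#[N+:9][C-:6](C)[C:2](C)=[O:8]>>C[c:5]1[n:9][c:6](C)[c:2](C)[o:8]1`

As drawn, from left to right, either reaction is a ring closure of a C-acyl nitrile ylide to an oxazole.

The single change between the two structures is the group on C6: a trifluoromethyl group in the trifluoromethyl member, a methyl group in the methyl member. Everything else in the two reactants is the same. C5 carries a methyl group and is triply bonded to N9, which bears the formal positive charge. N9 is bonded to C6, which bears the formal negative charge. C6 is bonded to C2, the carbonyl carbon of an acetyl group, whose oxygen is O8. In both members the new bond is C5-O8, and no bond breaks as drawn. The link between C5 and N9 goes from triple to double, C2-O8 drops to a single bond, and C6-C2 rises to a double bond. The formal charges are gone from the drawn products. The changed group thus sits on an atom of C6-C2, and C6 is not an end of C5-O8: it is joined to N9 and C2, the neighbours of C5 and O8. Each product is an oxazole, a five-membered ring. The trifluoromethyl member gives the ring with methyl groups on C5 and C2 and a trifluoromethyl group on C6; the methyl member gives the ring with a methyl group on each of C5, C6 and C2.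

No lower barrier is named where the two lie within 1.0 kcal/mol; no structure is optimised anew for the other kind of energy: geometries and harmonic frequencies are those of B3LYP-D3(BJ)/def2-SVP; for either member a barrier is the height above the reactant at its lowest located minimum; all barriers here come from one level, B3LYP-D3(BJ)/def2-SVP, in the gas phase; the free energies are for 298.15 K, each molecule taken as an ideal gas at 1 atm. The barriers in electronic energy are 1.2 kcal/mol for the trifluoromethyl member and 2.1 kcal/mol for the methyl member: 0.9 kcal/mol apart, and so too close to call. In free energy, the trifluoromethyl member has a barrier of 0.9 kcal/mol and the methyl member one of 2.7 kcal/mol; the gap is 1.8 kcal/mol, and the lower barrier is the trifluoromethyl member's. With the change of the kind of energy the trifluoromethyl member's barrier moves by -0.3 kcal/mol and the methyl member's by +0.6 kcal/mol: the gap (the methyl member's barrier less the trifluoromethyl member's) goes from +0.9 kcal/mol to +1.8 kcal/mol and so moves by 0.9 kcal/mol. For the 39 pairs counted in this class, which 40 reactions make up, barriers move by 0.8 kcal/mol in the median, gaps by 0.4 kcal/mol, each taken without its sign; in eight of ten pairs the gap moves by 0.9 kcal/mol at most; 22 of the pairs have a gap that is called in electronic energy: in free energy the order is kept in 16 of these, turned round in none and too close to call in 6; this pair is one of those counted. Where a further pair of the class comes in, the gap in electronic energy carries over to free energy as it is, within 0.9 kcal/mol in eight cases of ten; against a gap's 0.4 kcal/mol, a barrier's own median move is 0.8 kcal/mol: twice as much or more; the 0.9 kcal/mol comes from the spread of the gaps' moves and says nothing of the error of the harmonic treatment. This pair's gap moves by 0.9 kcal/mol, within the allowance of 0.9 kcal/mol; the order of the two is too close to call in electronic energy and called in free energy, with the trifluoromethyl member the lower.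

How often such an estimate holds was counted on some computed cases of the class; for further cases it may hold less often.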